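Look at the two ends of the open chain, and ask what sits on each carbon that will react: `O=[C:9]=[CH:2]/[CH:3]=[CH:8]\[CH:4]=[CH:7]\C(F)(F)F>>O=[C:9]1[CH:2]=[CH:3][CH:8]=[CH:4][C@@H:7]1C(F)(F)F`. As drawn, from left to right, this step is a six-electron ring closure of a dienylketene to a cyclohexa-2,4-dienone. Start at C9: you find the ketene carbon, with its oxygen on one side and a double bond to C2 on the other. And at the far end? C7 bears one hydrogen and the trifluoromethyl group, and a double bond ties it to C4. Between these ends, C2, C3, C8 and C4 each bear one hydrogen. Which bond is new? It is C9-C7, and it closes a ring of six carbons. What happens along the chain? C9-C2 drops to a single bond, C2-C3 rises to a double bond, C3-C8 drops to a single bond, C8-C4 rises to a double bond, and C4-C7 drops to a single bond. In the product, C9 is a carbonyl carbon between C2 and C7, and you see C7 drawn as a stereocentre with a single configuration. No structure was relaxed in a solvent model: each such model acts on the gas-phase geometries as they are; a barrier is counted from the minimum at the reactant end of the path; one level serves throughout, B3LYP-D3(BJ)/def2-SVP, and the energies are electronic. This step's barrier stands at 8.0 kcal/mol in the gas phase and at 7.6 kcal/mol in a conductor-like polarizable continuum model of acetonitrile: a change of -0.4 kcal/mol. Looking at all 67 counted steps of this class, the barrier shifts by a median of -0.4 kcal/mol, in eight of ten steps by -0.5 kcal/mol to -0.1 kcal/mol; this step is one of the counted; it lies within that span. Should a further step of the class come up, its barrier in the gas phase less 0.4 kcal/mol stands for the one in the conductor-like model of acetonitrile; the margin that goes with the estimate is 0.3 kcal/mol (so far does the span reach from its median); the margin speaks of the shift alone and leaves open whether the continuum model is right; at 0.3 kcal/mol the margin is over half of the median's 0.4 kcal/mol: the rule says which way the barrier shifts rather than how far. For the step at hand, 8.0 kcal/mol less 0.4 kcal/mol gives 7.6 kcal/mol, the very value computed in the conductor-like model of acetonitrile, to the tenth; with nothing taken off the gap would be 0.4 kcal/mol.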